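How high is the barrier for the reaction of the substrate with the bromoethane, `C1(=CC[C@H](C(C)(OC(C[N:6]2CCC(O)CC2)=O)C)CC1)C.C[CH2:9][Br:2]>>CC1=CC[C@H](C(C)(C)OC(=O)C[N@+:6]2([CH2:9]C)CC[C@@H](O)CC2)CC1.[Br-:2]`, and how long are N6-C9 and C9-Br2 at the saddle?

The forecaster thought that the lone pair on the ring nitrogen N6 would attack C9 from the back while bromide left from the opposite side. The step is an SN2 attack on an alkyl halide by a tertiary amine. The forecaster reasoned that two neutral molecules would become a separated ion pair here. It expected the carbon-bromine bond to be strongly stretched at the saddle point and the new nitrogen-carbon bond to be fairly short. The forecaster assumed that the bond from N6 to C9 would stay somewhat longer than in the product.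

The forecaster judged that the methylene bearing the ester group would withdraw electron density from N6 and add some hindrance. A methyl group on C9 should also hinder attack from the back. The forecaster reasoned that these effects would raise the barrier. The ester carbonyl and the ring hydroxyl group should offset part of this by weak electrostatic attraction to the growing positive charge. Bromide should be a good leaving group, but its departure should remain costly. The forecaster reasoned that joining two molecules into one ordered structure would add a further cost in free energy at standard pressure.

OrbMol v2 (a neural network potential) yielded geometries and energies. Barriers start from the separated molecules, in gas-phase free energy (low modes treated after Grimme, at 298 K and 1 atm), unless noted. The calculation arrives at a barrier of 35.1 kcal/mol. The blind forecast of 33.0 kcal/mol for the barrier lies 2.1 kcal/mol under the calculated value. A single initial conformer stands behind the barrier.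

Now the two changing bonds. GFN2-xTB provided charges and Wiberg bond orders. The saddle point shows N6-C9 with a bond order of 0.34 at the saddle point beside C9-Br2 with a bond order of 0.53. For the two partners, the substrate has given up charge at the saddle point, and the bromoethane has taken up charge at the saddle point.

The new bond comes next. Its computed geometry has N6-C9 measuring 1.52 Å at the product end and N6-C9 at 2.01 Å at the saddle point. The guess of 2.05 Å for N6-C9 is 0.04 Å longer than the calculated value.

The carbon-bromine bond is the other length to read. The optimised structures show C9-Br2 of length 1.96 Å at the reactant end of the path and C9-Br2 at 2.54 Å at the transition state. The forecast of 2.58 Å for C9-Br2 is 0.04 Å longer than the calculated value. The potential stands in for ωB97M-V/def2-TZVPD.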